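`COC(OC)[C@@H]1C[C@:2]2(C)[N:5]=[CH:8][C@H:9]1[N:3]=[N:6]2`

Two bonds have to break, C2-N6 and N3-C9, and no atoms that are apart in the reactant have to be joined: `COC(OC)[C@@H]1C[C@:2]2(C)[N:5]=[CH:8][C@H:9]1[N:3]=[N:6]2>>COC(OC)[C@@H]1C[C:2](C)=[N:5][CH:8]=[CH:9]1.[N:3]#[N:6]`. The step drawn here, read from left to right, is a retro-Diels-Alder loss of dinitrogen from the bicyclic adduct of an azine and an alkene. In the reactant, C2 and C9 are bridgeheads joined by three bridges of two atoms each. One bridge runs from C2 through N5 and C8, with a double bond between those two atoms; a second runs from C2 through N6 and N3, again with a double bond between its two atoms; the third runs from C2 through a methylene carbon and a ring carbon bearing a dimethoxymethyl group. C2 carries a methyl group, and C9 and C8 each carry one hydrogen. On the product side, C2-N5 rises to a double bond, C9-C8 rises to a double bond, and C8-N5 drops to a single bond. N6-N3 rises to a triple bond. One product is dinitrogen, made up of N3 and N6. The other is a single six-membered ring of five carbons and N5. Electronic energies in the gas phase are used throughout; the geometries come from B3LYP-D3(BJ)/def2-SVP and stay the same at both levels; reaction energies are differences between the separate, relaxed molecules of the two sides. From B3LYP-D3(BJ)/def2-SVP to B3LYP-D3(BJ)/def2-TZVP this step's reaction energy goes from -31.4 kcal/mol to -36.4 kcal/mol; that is a shift of -5.0 kcal/mol. For this class (538 counted steps), the shift has its median at -5.9 kcal/mol; -6.4 kcal/mol to -5.3 kcal/mol holds eight of ten; among those counted, this step lies over that span. For a further step of this class, take 5.9 kcal/mol off its reaction energy at B3LYP-D3(BJ)/def2-SVP to estimate the one at B3LYP-D3(BJ)/def2-TZVP, usually to within 0.6 kcal/mol, that span's farthest reach from its median; such a margin covers the move from one level to the other and says nothing of the error left at the second. For this step the rule yields -31.4 kcal/mol less 5.9 kcal/mol, that is -37.3 kcal/mol; the calculation at B3LYP-D3(BJ)/def2-TZVP has -36.4 kcal/mol, a gap of 0.9 kcal/mol, outside the margin.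

How often such an estimate holds was counted on some computed cases of the class; for further cases it may hold less often.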